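The question is which bonds change in the step `O=C(Nc1ccc2cc[nH]c2c1)c1cc(O)c(O)c(OC[CH:7]=[CH2:3])[c:1]1>>O=C(Nc1ccc2cc[nH]c2c1)c1cc(O)c(O)c2[c:1]1[CH2:3][CH:7]CO2`, how long the forming bond is at the transition state and how high the barrier is.

C1 is the radical centre, a ring carbon that bears no hydrogen. It stands between the ring carbon that carries the amide group and the ring carbon that carries the allyl ether oxygen. Two hydroxyl groups sit on the same ring. In the allyl group, C3 is the terminal methylene and C7 is the inner alkene carbon. The new bond C3-C1 forms and C3-C7 becomes single, and the radical centre of the drawn product is C7. The change drawn is a closure of a six-membered ring by an aryl radical at an allyl group.

The forecaster reasoned that an aryl radical would be very reactive because its unpaired electron would not be delocalised. It reasoned that replacing the weak pi bond by a strong carbon-carbon bond would be strongly exothermic, so it expected an early transition state and a small intrinsic barrier. The forecaster judged the tether to be the main penalty. It expected the chain to have to bend so that C3 could approach C1. Freezing the rotations of the allyl chain should add a further cost in free energy. The forecaster expected the early transition state to keep the forming bond long, but it thought the tether would compress that bond slightly.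

The optimised geometry has C3-C1 of length 2.28 Å at the saddle, set beside a C3-C1 distance of 1.51 Å at the product end of the path. The blind forecast of 2.25 Å for C3-C1 in the transition state lay 0.03 Å too short. The alkene unit gives a C3-C7 distance of 1.32 Å at the reactant end, C3-C7 at 1.35 Å at the transition state and C3-C7 at 1.48 Å at the product end of the path.

Turning to energies, the measure is gas-phase free energy (Grimme's treatment of low modes, at 298 K and 1 atm), from the minimum on the reactant side. The structures and energies stem from the neural network potential OrbMol v2. The step has a barrier of 6.9 kcal/mol. The blind forecast of 9.0 kcal/mol for the barrier turned out 2.1 kcal/mol too high. The step closes with a reaction energy that comes to -34.3 kcal/mol from start to end of the path. The path started from one initial conformer. The potential stands in for ωB97M-V/def2-TZVPD.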